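I look at the drawing first: `C1CC1[N+:2](=[CH2:4])[O-:9].C/[N:8]=[CH:5]/CCC#N>>C[N:8]1[O:9][N:2](C2CC2)[CH2:4][C@@H:5]1CCC#N`. On the left, N2 carries a cyclopropyl ring and a double bond to the methylene end C4. O9 sits on N2 and holds the formal minus charge, and N2 holds the formal plus charge. In the partner, N8 carries a methyl group and a double bond to C5. C5 carries a chain that ends in a cyano group. On the right I count a ring of five atoms: N8, O9, N2, C4 and C5. C4-C5 forms and O9-N8 forms. C4-N2 drops to a single bond, and C5-N8 drops to a single bond.

As drawn, from left to right, this step is a 1,3-dipolar cycloaddition of a nitrone to an imine. This way round is one of two ways in which these two partners could add; calculation alone does not settle which way such partners take in an experiment.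

What do I call the barrier of this step? How far does that number move with the kind of energy? How far does it move with the level of theory? I settle my terms now: energies are given in electronic energy at ωB97M-V/def2-TZVP//B3LYP-D3(BJ)/def2-SVP in the gas phase and a barrier is counted from the separated molecules, unless something else is named. The transition state I take is the endo one. I begin with the bare electronic energy, and the saddle point carries a 29.1 kcal/mol barrier at ωB97M-V/def2-TZVP//B3LYP-D3(BJ)/def2-SVP in the gas phase, in electronic energy, above the separated molecules.

I add zero-point energy and arrive at a 30.7 kcal/mol barrier at ωB97M-V/def2-TZVP//B3LYP-D3(BJ)/def2-SVP in the gas phase, in electronic energy with zero-point energy, above the separated molecules. The enthalpy of activation is the enthalpy difference between the saddle point and the separated molecules. In enthalpy I reach a 30.1 kcal/mol barrier at ωB97M-V/def2-TZVP//B3LYP-D3(BJ)/def2-SVP in the gas phase, in enthalpy, above the separated molecules. At B3LYP-D3(BJ)/def2-SVP in the gas phase, enthalpy in place of electronic energy moves the barrier, counted from the separated molecules, by 1.0 kcal/mol: the two values count as about the same. Free energy with the harmonic treatment comes to a 43.8 kcal/mol barrier at ωB97M-V/def2-TZVP//B3LYP-D3(BJ)/def2-SVP in the gas phase, in free energy (harmonic, 1 atm), above the separated molecules. I swap the treatment of the low modes and write down a 44.6 kcal/mol barrier at ωB97M-V/def2-TZVP//B3LYP-D3(BJ)/def2-SVP in the gas phase, in free energy (low modes after Grimme, 1 atm), above the separated molecules. Then I swap the standard state, and the harmonic free energy comes to a 41.9 kcal/mol barrier at ωB97M-V/def2-TZVP//B3LYP-D3(BJ)/def2-SVP in the gas phase, in free energy (harmonic, 1 M), above the separated molecules. With the low modes treated the other way, the free energy comes to a 42.7 kcal/mol barrier at ωB97M-V/def2-TZVP//B3LYP-D3(BJ)/def2-SVP in the gas phase, in free energy (low modes after Grimme, 1 M), above the separated molecules.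

Now I hold the geometries fixed and swap only the method. Level after level on the same structures (the saddle point and the minima on both sides, from B3LYP-D3(BJ)/def2-SVP), the barrier in electronic energy above the separated molecules in the gas phase reads 22.5 kcal/mol at B3LYP-D3(BJ)/def2-SVP, 21.5 kcal/mol at B3LYP-D3(BJ)/6-31G(d), 27.8 kcal/mol at B3LYP-D3(BJ)/def2-TZVP, 20.7 kcal/mol at PBE0-D3(BJ)/def2-SVP and 29.1 kcal/mol at ωB97M-V/def2-TZVP. Two of these I set beside the geometry's own level. Set against B3LYP-D3(BJ)/def2-SVP, B3LYP-D3(BJ)/def2-TZVP//B3LYP-D3(BJ)/def2-SVP raises the barrier, counted from the separated molecules, by 5.3 kcal/mol; both barriers are in electronic energy in the gas phase. Set against B3LYP-D3(BJ)/def2-SVP, PBE0-D3(BJ)/def2-SVP//B3LYP-D3(BJ)/def2-SVP lowers the barrier, counted from the separated molecules, by 1.8 kcal/mol; both barriers are in electronic energy in the gas phase.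

Where does the step lead? This step has a reaction energy of 9.0 kcal/mol at ωB97M-V/def2-TZVP//B3LYP-D3(BJ)/def2-SVP in the gas phase, in electronic energy, between the minima at the two ends of the path. The same path has a reaction energy of 14.7 kcal/mol at B3LYP-D3(BJ)/def2-SVP in the gas phase, in electronic energy, between the minima at the two ends of the path.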